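What happens to the ring of this tetrazole in the step drawn here, bond by bond?

Start with what sits on the ring in the drawing, `C[n:5]1[n:8][n:6][c:1](CC(F)F)[n:2]1>>C[N-:5][N+:2]#[C:1]CC(F)F.[N:8]#[N:6]`: a methyl group on N5, and on C1 a two-carbon chain, with a methylene group next to the ring and then an end carbon that bears two fluorines and one hydrogen. The step drawn here, read from left to right, is a loss of dinitrogen from a 2-substituted tetrazole to a nitrile imine.

The reactant `C[n:5]1[n:8][n:6][c:1](CC(F)F)[n:2]1` is a tetrazole, a ring of five atoms: four nitrogens and one carbon. Around the ring the atoms run N5, N8, N6, C1, N2, and N2 is bonded back to N5. N8, N6 and N2 carry no substituent.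

Two ring bonds break, C1-N6 and N5-N8. No bond joins atoms that stood apart in the reactant. These two cuts divide the ring into two molecules. One is dinitrogen, `[N:8]#[N:6]`, made of N8 and N6, with N8-N6 drawn as a triple bond. The other is the nitrile imine `C[N-:5][N+:2]#[C:1]CC(F)F`, an open chain whose atoms run from N5 through N2 to C1. In it N5 bears a formal negative charge and N2 a formal positive charge, and C1-N2 is drawn as a triple bond. C1 has two neighbours there, N2 and the methylene carbon.

All energies are electronic energies in the gas phase; both levels are run on one set of geometries, from B3LYP-D3(BJ)/def2-SVP; reaction energies are differences between the separate, relaxed molecules of the two sides. The reaction energy of this step is 25.4 kcal/mol at M06-2X/def2-TZVP, 28.7 kcal/mol at ωB97M-V/def2-TZVP: the reaction energy shifts by +3.3 kcal/mol. Over 274 counted steps of this class, the same change of level shifts the reaction energy by +3.6 kcal/mol in the median, by +3.0 kcal/mol to +5.4 kcal/mol in eight of ten; among those counted, this step lies inside that span. Given a further step of the class, the class's rule gives that step's reaction energy at ωB97M-V/def2-TZVP as the one at M06-2X/def2-TZVP plus 3.6 kcal/mol; 1.8 kcal/mol is the margin, that span's farthest reach from its median; such a margin covers the move from one level to the other and says nothing of the error left at the second. Worked on this step, 25.4 kcal/mol plus 3.6 kcal/mol makes 29.0 kcal/mol; the calculation at ωB97M-V/def2-TZVP has 28.7 kcal/mol, a gap of 0.3 kcal/mol, inside the margin.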